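Which groups sit on or next to the reacting atoms of `Br[C:2]([CH:4]=[CH2:5])=[CH2:3].CC1(C)CC(C)(C)[C:7]1=[S:8]>>CC1(C)CC(C)(C)[C:7]12[CH2:3][C:2](Br)=[CH:4][CH2:5][S:8]2`?

The step drawn here, read from left to right, is a hetero-Diels-Alder reaction of a diene with a thiocarbonyl compound.

What carries the diene's reacting ends? In `[CH2:5]=[CH:4][C:2](=[CH2:3])Br` the chain runs C3, C2, C4, C5, with a methylene group at C3 and another at C5. Bromine sits on C2, next to C3, and C4 bears one hydrogen.

What surrounds the thiocarbonyl group? In `CC1(C)CC(C)(C)[C:7]1=[S:8]`, C7 is double-bonded to the sulfur atom S8 and belongs to a four-membered carbon ring. Each ring neighbour of C7 bears two methyl groups, and the fourth ring atom is a methylene group.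

Which bonds change? C3-C7 forms and C5-S8 forms. C7-S8 drops to a single bond. C3-C2 drops to a single bond. C4-C5 drops to a single bond. C2-C4 rises to a double bond.

What is new in `CC1(C)CC(C)(C)[C:7]12[CH2:3][C:2](Br)=[CH:4][CH2:5][S:8]2`? A six-membered ring holding one sulfur atom shares C7 with the four-membered ring, which makes C7 a spiro carbon. C7 now bears S8 and C3 beside its two neighbours in the four-membered ring, and S8 bears C7 and C5.

Measured from the separated molecules, the two barriers share one level, B3LYP-D3(BJ)/def2-SVP in the gas phase, which also gave geometries and harmonic frequencies; in this class two molecules meet at the saddle point. No vibration is ever at rest; what all of them keep at absolute zero is the zero-point energy, and its change enters the barrier. This step's barrier goes from 12.8 kcal/mol in electronic energy to 14.5 kcal/mol with zero-point energy: by +1.7 kcal/mol. A median correction of +1.4 kcal/mol comes from 148 counted steps of the class; the range +0.9 kcal/mol to +1.8 kcal/mol covers four of five; the step told here lies inside that range. The electronic barrier of a further step, raised by 1.4 kcal/mol, estimates the barrier with zero-point energy; the margin, 0.5 kcal/mol, was enough for at least four in five counted steps. This step's own sum, 14.2 kcal/mol, misses the computed 14.5 kcal/mol by 0.3 kcal/mol: inside the margin.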